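`[CH2:5]=[CH2:9].C[C:7](=[O:3])[O:1][OH:4]>>[CH2:5]1[CH2:9][O:4]1.C[C:7]([OH:3])=[O:1]`

`C[Se][CH:9]=[CH2:5].C[C:7](=[O:3])[O:1][OH:4]>>C[Se][C@@H:9]1[CH2:5][O:4]1.C[C:7]([OH:3])=[O:1]`

As drawn, from left to right, either reaction is an epoxidation of an alkene by a peracid (the Prilezhaev reaction).

The single change between the two structures is the group on C9: the hydrogen member has a hydrogen there, in ethene, and the methylseleno member has a methylseleno group, in methyl vinyl selenide. That group stands directly on C9, an atom that takes a new bond to oxygen in the reaction. The other partner in both is peracetic acid, whose chain runs from the carbonyl carbon C7, with its oxygen O3, through O1 to O4 and on to H4. In both members C5-O4 and C9-O4 form, H4-O3 forms, and O4-H4 and O4-O1 break. C5-C9 drops to a single bond, C7-O3 drops to a single bond, and O1-C7 rises to a double bond. The products are acetic acid and an oxirane, a three-membered ring of two carbons and one oxygen, which in the methylseleno member bears the methylseleno group on one ring carbon.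

Which barrier is the lower is said only for gaps over 1.0 kcal/mol; every barrier below is an electronic energy at B3LYP-D3(BJ)/def2-SVP; both members' barriers are counted from the separated molecules; the geometries come from the gas phase for both media.

In the gas phase, the hydrogen member has a barrier of 16.0 kcal/mol and the methylseleno member one of 9.8 kcal/mol: the two lie 6.2 kcal/mol apart, and the methylseleno member has the lower barrier.

In a conductor-like polarizable continuum model of toluene one finds a barrier of 14.9 kcal/mol for the hydrogen member and of 9.3 kcal/mol for the methylseleno member, a gap of 5.6 kcal/mol with the methylseleno member as the lower.

Going from the gas phase to the conductor-like model of toluene, the barrier of the hydrogen member moves by -1.1 kcal/mol, that of the methylseleno member by -0.5 kcal/mol; the gap, the methylseleno member's barrier less the hydrogen member's, goes from -6.2 kcal/mol to -5.6 kcal/mol: a move of 0.6 kcal/mol.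

For the 549 pairs counted in this class, which 402 reactions make up, the sizes of the moves have these medians: 0.8 kcal/mol for a barrier, 0.3 kcal/mol for a gap; for eight of ten gaps the move is 0.7 kcal/mol or less; among the 388 pairs with a called gap in the gas phase the order is the same in the conductor-like model of toluene for 357, the other way round for none and too close to call for 31; this pair is one of those counted.

Should a further pair of this class come up, the gap in the conductor-like model of toluene is usually found within 0.7 kcal/mol of the gap in the gas phase; the barriers themselves move at least twice as far: 0.8 kcal/mol in the median against 0.3 kcal/mol; the 0.7 kcal/mol comes from the spread of the gaps' moves and holds nothing of the error of the continuum model.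

The gap of this pair moves by 0.6 kcal/mol, which lies within the 0.7 kcal/mol of eight in ten; and the order stands: the lower barrier is the methylseleno member's in the gas phase and in the conductor-like model of toluene.

How often such an estimate holds was counted on some computed cases of the class; for further cases it may hold less often.

Outside that comparison, on the same geometries, the more reliable ωB97M-V/def2-TZVP gives gas-phase barriers of 26.4 kcal/mol for the hydrogen member and 23.6 kcal/mol for the methylseleno member.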